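What happens to this reaction if the cyclopropyl group on the nitrogen is swapped for an ethyl group?

Let us start with the two drawings. The cyclopropyl member is `C1CC1[N+:1](=[CH2:4])[O-:2].COC[CH:6]=[S:7]>>COC[C@H:6]1[O:2][N:1](C2CC2)[CH2:4][S:7]1`, and the ethyl member is `CC[N+:1](=[CH2:4])[O-:2].COC[CH:6]=[S:7]>>CC[N:1]1[CH2:4][S:7][C@H:6](COC)[O:2]1`. In both, N1 carries the group that varies, and N1 is also bonded to C4 and to O2. The partner is `COC[CH:6]=[S:7]` in both: a thiocarbonyl, with C6 double-bonded to S7 and a methoxymethyl group on C6. Two bonds form, C4-S7 and O2-C6. The product ring holds five atoms: C6, O2, N1, C4 and S7.

Now look at where the change sits. The varied group stands on N1, and N1 gets no new bond. The group is next to C4 and O2, the two atoms of the dipole that do. Nothing else differs between the two reactions.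

Three questions are open. What does the swap do to the barrier? What happens at each forming bond at the transition state? And where does the step end?

The setting, unless another is named: electronic energy, ωB97M-V/def2-TZVP//B3LYP-D3(BJ)/def2-SVP, the gas phase, with a barrier measured from the separated molecules. Now the barrier: from the cyclopropyl member to the ethyl member the barrier in electronic energy above the separated molecules at ωB97M-V/def2-TZVP//B3LYP-D3(BJ)/def2-SVP in the gas phase goes down by 1.2 kcal/mol, from -4.4 kcal/mol to -5.6 kcal/mol.

Next come the transition states. By bond order is meant the Wiberg bond order in the IAO basis, at B3LYP-D3(BJ)/def2-SVP. In each member the reacting atoms form a ring of five atoms there, and each is exo. C4 is bonded to N1, and S7 is the atom arriving at it. How long is C4-S7 in each member? C4-S7 at the transition state of the cyclopropyl member, 2.51 Å, is shorter than that bond at the transition state of the ethyl member, 2.55 Å.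

And what of O2-C6, the bond growing from the oxygen on N1? The two members are about the same in the O2-C6 distance, the mean share of their change in bond order that the two forming bonds have made and the synchronicity, all at the transition state.

How do the two forming bonds stand against each other within the cyclopropyl member? O2-C6 and C4-S7 are about equally far along at the transition state of the cyclopropyl member. And where on the path do these saddle points lie? The transition state is early in both members.

Now the end of the step, with the ring closed. The reaction energy in electronic energy between the separate, relaxed molecules of the two sides at ωB97M-V/def2-TZVP//B3LYP-D3(BJ)/def2-SVP in the gas phase for the ethyl member, -35.3 kcal/mol, is higher than that for the cyclopropyl member, -36.7 kcal/mol.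

One last pair of barriers comes from the method that supplied the geometries. The barrier in electronic energy above the separated molecules at B3LYP-D3(BJ)/def2-SVP in the gas phase for the ethyl member, -10.8 kcal/mol, is lower than that for the cyclopropyl member, -8.7 kcal/mol.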